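The 2-furyl member: `CC(C)(C)[S@:6](=[O:1])[S:3][CH2:7]c1ccco1>>CC(C)(C)[S:6][OH:1].c1coc([CH:7]=[S:3])c1`

The 3,5-difluorophenyl member: `CC(C)(C)[S@:6](=[O:1])[S:3][CH2:7]c1cc(F)cc(F)c1>>CC(C)(C)[S:6][OH:1].Fc1cc(F)cc([CH:7]=[S:3])c1`

The two reactions drawn here belong to one class: read from left to right, each is a syn elimination of a thiosulfinate over five centres, giving a thiocarbonyl compound and a sulfenic acid.

What stays the same in both: the thiosulfinate core. S6 carries a tert-butyl group and a double bond to O1, and a single bond joins S6 to S3. S3 is bonded to C7, a methylene carbon, and H7 is one of the two hydrogens on C7. In both reactions H7 passes from carbon to oxygen: H7-O1 forms, H7-C7 breaks, and S3-S6 breaks as well. C7-S3 rises to a double bond and S6-O1 drops to a single bond. The reacting atoms O1, S6, S3, C7 and H7 make up a ring of five atoms at the transition state.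

The one group that changes is the group on C7. It sits directly on a reacting atom, one that loses a bond. In the 2-furyl member it is a furan ring, five ring atoms with one oxygen among them, attached to C7 through the ring carbon next to that oxygen. In the 3,5-difluorophenyl member it is a benzene ring of six carbons, attached to C7 through one carbon, with a fluorine on each of the two ring positions meta to that carbon.

Products, for each member: one sulfenic acid, the same in both, with the tert-butyl group on S6, S6 bonded to O1 and O1 to the former H7; and one thiocarbonyl compound, with S3 on C7 and the ring group still in place on C7.

Gaps of 1.0 kcal/mol or less are left uncalled; the energies at both levels rest on the geometries optimised at B3LYP-D3(BJ)/def2-SVP; the barriers are given in electronic energy, in the gas phase; for either member a barrier is the height above the reactant at its lowest located minimum.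

The 2-furyl member's barrier stands at 23.6 kcal/mol and the 3,5-difluorophenyl member's at 21.8 kcal/mol at M06-2X/def2-TZVP; the 3,5-difluorophenyl member's is the lower by 1.8 kcal/mol.

For the 2-furyl member the barrier at ωB97M-V/def2-TZVP is 25.5 kcal/mol, for the 3,5-difluorophenyl member it is 23.9 kcal/mol; the gap is 1.6 kcal/mol, and the lower barrier is the 3,5-difluorophenyl member's.

The 2-furyl member's barrier moves by +1.9 kcal/mol from M06-2X/def2-TZVP to ωB97M-V/def2-TZVP, the 3,5-difluorophenyl member's by +2.1 kcal/mol; the 3,5-difluorophenyl member's barrier less the 2-furyl member's makes a gap of -1.8 kcal/mol before the change and of -1.6 kcal/mol after, a move of 0.2 kcal/mol.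

With 79 pairs of 61 reactions of this class counted, by size, the median move is 2.1 kcal/mol for a barrier and 0.1 kcal/mol for a gap, and eight gaps of ten move by 0.3 kcal/mol or less; where the gap is called at M06-2X/def2-TZVP, in 45 pairs, the order holds at ωB97M-V/def2-TZVP in 43, turns in none and is too close to call in 2; this pair is one of those counted.

Should a further pair of this class come up, carry the gap over from M06-2X/def2-TZVP to ωB97M-V/def2-TZVP unchanged and allow 0.3 kcal/mol, which covers eight cases of ten; a single barrier is another matter: its median move, 2.1 kcal/mol, is at least twice the gap's, 0.1 kcal/mol; these numbers are on the change of level alone, not on how true either level is.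

Worked on this pair: a move of 0.2 kcal/mol, within the allowance of 0.3 kcal/mol; and the order stands: the lower barrier is the 3,5-difluorophenyl member's at M06-2X/def2-TZVP and at ωB97M-V/def2-TZVP.

How often such an estimate holds was counted on some computed cases of the class; for further cases it may hold less often.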